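`COC(=O)[C:4](C#N)=[N+:5]=[N-:6].COC(=O)[CH:2]=[CH2:8]`

Let us start with the bonds. C4-C2 forms and N6-C8 forms; those are the two new links we need. C2-C8 drops to a single bond, and C4-N5 drops to a single bond as well. The whole step on the board is `COC(=O)[C:4](C#N)=[N+:5]=[N-:6].COC(=O)[CH:2]=[CH2:8]>>COC(=O)[C@:4]1(C#N)[N:5]=[N:6][CH2:8][C@@H:2]1C(=O)OC`.

Now the molecules. One partner is `COC(=O)[C:4](C#N)=[N+:5]=[N-:6]`, where C4 carries an ester group and a cyano group and is joined to N5, which in turn is joined to the terminal N6. The other partner is `COC(=O)[CH:2]=[CH2:8]`, where C2 carries an ester group and C8 is the methylene end. In the way the labels pair up, the carbon end of the three-atom unit meets the substituted alkene carbon, and the terminal nitrogen meets the methylene end. What comes out is `COC(=O)[C@H]1CN=N[C@@]1(C#N)C(=O)OC`, with the two ester groups on neighbouring carbons.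

At the saddle point the reacting atoms C4, N5, N6, C8 and C2 form a ring of five atoms. We located that saddle point, and the minima on both sides of it, at B3LYP-D3(BJ)/def2-SVP in the gas phase; every other level we discuss is a single point on those structures.

So what do we want to know? How high is the barrier at the geometry's own level? What does each of the other levels make of the same step? And by how much does each differ from the geometry's own level?

Before any number goes on the board, we fix our convention: unless something else is named, an energy here is an electronic energy at B3LYP-D3(BJ)/def2-SVP in the gas phase, and a barrier is counted from the separated molecules.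

For the barriers, we write them in one line: on the geometries optimised at B3LYP-D3(BJ)/def2-SVP, the saddle point's and those of the minima on both sides, the barrier in electronic energy above the separated molecules in the gas phase comes to 12.6 kcal/mol at B3LYP-D3(BJ)/def2-SVP, 21.6 kcal/mol at B3LYP/6-31G(d), 18.8 kcal/mol at ωB97M-V/def2-TZVP, 19.4 kcal/mol at ωB97X-D/6-311+G(d,p) and 17.3 kcal/mol at ωB97X-D/def2-SVP.

The reaction energies get their own corner of the board. With the geometry's own level we obtain a reaction energy of -22.7 kcal/mol in electronic energy between the separate, relaxed molecules of the two sides at B3LYP-D3(BJ)/def2-SVP in the gas phase. Beside it we write a reaction energy of -16.6 kcal/mol in electronic energy between the separate, relaxed molecules of the two sides at B3LYP/6-31G(d)//B3LYP-D3(BJ)/def2-SVP in the gas phase. Then comes a reaction energy of -27.8 kcal/mol in electronic energy between the separate, relaxed molecules of the two sides at ωB97M-V/def2-TZVP//B3LYP-D3(BJ)/def2-SVP in the gas phase. Below that stands a reaction energy of -26.4 kcal/mol in electronic energy between the separate, relaxed molecules of the two sides at ωB97X-D/6-311+G(d,p)//B3LYP-D3(BJ)/def2-SVP in the gas phase. The remaining entry is a reaction energy of -29.0 kcal/mol in electronic energy between the separate, relaxed molecules of the two sides at ωB97X-D/def2-SVP//B3LYP-D3(BJ)/def2-SVP in the gas phase.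

Now the differences against the geometry's own level, in the same order of levels. In electronic energy in the gas phase, the change from B3LYP-D3(BJ)/def2-SVP to B3LYP/6-31G(d)//B3LYP-D3(BJ)/def2-SVP raises the barrier, counted from the separated molecules, by 9.0 kcal/mol. In electronic energy in the gas phase, the change from B3LYP-D3(BJ)/def2-SVP to ωB97M-V/def2-TZVP//B3LYP-D3(BJ)/def2-SVP raises the barrier, counted from the separated molecules, by 6.2 kcal/mol. In electronic energy in the gas phase, the change from B3LYP-D3(BJ)/def2-SVP to ωB97X-D/6-311+G(d,p)//B3LYP-D3(BJ)/def2-SVP raises the barrier, counted from the separated molecules, by 6.8 kcal/mol. In electronic energy in the gas phase, the change from B3LYP-D3(BJ)/def2-SVP to ωB97X-D/def2-SVP//B3LYP-D3(BJ)/def2-SVP raises the barrier, counted from the separated molecules, by 4.7 kcal/mol.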